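`[C-:1]#[O+:4].C[N:6](N)[C:7](=O)O`

Which bonds have to be made and broken, among C7-C1, N6-C1, N6-C7 and C1-O4, in `[C-:1]#[O+:4].C[N:6](N)[C:7](=O)O>>C[N:6](N)[C:1](=[O:4])[C:7](=O)O`?

A carbon-carbon bond forms, a carbon-nitrogen bond forms, a carbon-nitrogen bond breaks and a carbon-oxygen triple bond becomes a double bond: this step and the other members of its class, steps that start from two molecules, taken from a public data set and computed anew, share this pattern of bonds. For the class it counts which bonds change and which of them share an atom, nothing else in the molecules; no member has more than 10 non-hydrogen atoms.

What are the two molecules? `[C-:1]#[O+:4]` is carbon monoxide: C1 is its carbon, with a formal negative charge, and O4 is its oxygen, with a formal positive charge, joined to C1 by a triple bond. `C[N:6](N)[C:7](=O)O` is a carbamic acid. Its N6 bears a methyl group, an amino group and C7, and C7 bears a carbonyl oxygen and a hydroxyl group.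

Where does C1 end up? It enters between N6 and C7. N6-C7 breaks, while C7-C1 and N6-C1 form. C1-O4 drops to a double bond, and the formal charges on C1 and O4 are gone. At the saddle point, C1, N6 and C7 form a ring of three atoms, and O4 lies outside it.

What is new in the product? In `C[N:6](N)[C:1](=[O:4])[C:7](=O)O`, C1 links N6 and C7, which are no longer bonded to each other. C1 is now an amide carbonyl carbon bearing O4, joined directly to the carboxylic acid carbon C7.

Geometries from B3LYP-D3(BJ)/def2-SVP; on them electronic energies in the gas phase, barriers from the separated molecules.

This step's barrier is 63.7 kcal/mol at M06-2X/def2-TZVP and 63.6 kcal/mol at ωB97M-V/def2-TZVP: it moves by -0.1 kcal/mol. In its class, 68 steps computed alike, the same change comes to +0.5 kcal/mol in the median and to between -0.4 kcal/mol and +1.3 kcal/mol in eight of ten: this step lies inside that span. The class's median move is small, +0.5 kcal/mol, so it is the allowance that counts; for a next step of this class computed alike, add the class's median to its barrier at M06-2X/def2-TZVP and allow 0.9 kcal/mol either way for the barrier at ωB97M-V/def2-TZVP: eight of ten or more of the counted steps lay inside. With nothing added this step's barriers at M06-2X/def2-TZVP and at ωB97M-V/def2-TZVP lie 0.1 kcal/mol apart; with the median added the sum reads 64.2 kcal/mol and misses by 0.6 kcal/mol: within the allowance; on this step the median added makes the miss larger, not smaller. This step is itself among the 68 steps counted.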